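`CC(=O)[CH:5]=[N+:7]=[N-:3].COC[N:4]=[CH2:1]`

We have two bonds to make here: C5-C1 forms, and N3-N4 forms. Nothing is lost outright in the drawing, but C1-N4 drops to a single bond and C5-N7 drops to a single bond. Let us put the whole step on the board, `CC(=O)[CH:5]=[N+:7]=[N-:3].COC[N:4]=[CH2:1]>>COC[N:4]1[N:3]=[N:7][C@@H:5](C(C)=O)[CH2:1]1`, and read it slowly.

The step drawn here, read from left to right, is a 1,3-dipolar cycloaddition of a diazo compound to an imine.

On the left, C5 carries one hydrogen and the carbonyl group. C5 is double-bonded to N7, which bears the formal positive charge, and N7 is double-bonded to N3, which bears the formal negative charge. The partner has a methylene end, C1, double-bonded to N4, and N4 carries the methoxymethyl group. On the right we count a ring of five atoms: N4, N3, N7, C5 and C1. N3 and N7 are drawn doubly bonded there too, C5 now holds both C1 and N7, and the formal charges are gone. The carbonyl group stays on C5, outside the ring. The calculation has that carbonyl group s-trans at the transition state, with its oxygen on the side of its bond to C5 away from the double bond C5-N7.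

What is open for us is how high the step stands, where its transition state lies, and how far the new bonds have come there. Our conventions go on the board next. Here the level is B3LYP-D3(BJ)/def2-SVP in the gas phase, energies are told in electronic energy and a barrier is measured from the complex of the two partners, save where something else is named. Bond orders are Wiberg bond orders in the IAO basis and charges are IAO charges.

Let us keep our eyes on C5-C1 and N3-N4: at 2% of the stretch of the path in which the bonds change, the electronic energy at B3LYP-D3(BJ)/def2-SVP in the gas phase is 11.1 kcal/mol above the complex of the two partners, with C5-C1 at 2.55 Å (bond order 0.08), N3-N4 at 2.55 Å (0.04).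

With C5-C1 and N3-N4 as our two coordinates, where does the transition state lie? The transition state is reached at 32% of the stretch of the path in which the bonds change.

How high is the saddle point at which C5-C1 and N3-N4 are forming? The climb comes out as a barrier of 23.7 kcal/mol at B3LYP-D3(BJ)/def2-SVP in the gas phase, in electronic energy, above the complex of the two partners, with a barrier of 23.7 kcal/mol at ωB97M-V/def2-TZVP//B3LYP-D3(BJ)/def2-SVP in the gas phase, in electronic energy, above the complex of the two partners beside it.

How far have C5-C1 and N3-N4 come at the transition state? The two forming bonds have made 37% of their change in bond order at the transition state, on average: by that measure (under 40% early, over 60% late) it is early; where it lies on the way, in per cent of the stretch, is another measure. Along the path the bonds change in one stage.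

Now we read the distances C5-C1 and N3-N4 at that place: at 32% of the stretch of the path in which the bonds change, the electronic energy at B3LYP-D3(BJ)/def2-SVP in the gas phase is 23.7 kcal/mol above the complex of the two partners, with C5-C1 at 2.05 Å (bond order 0.46), N3-N4 at 2.16 Å (0.33).

The path goes on beyond the point at 32% of that stretch: the energy there is still 39.6 kcal/mol above the minimum at the product end of the path. For the step as a whole the calculation gives a -15.9 kcal/mol reaction energy at B3LYP-D3(BJ)/def2-SVP in the gas phase, in electronic energy, between the minima at the two ends of the path.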